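Which bonds have to be made and broken in `[CH:1]#[N+:7][NH-:3].CC(=O)O[C:9]1=[CH:4]CCC1>>CC(=O)O[C@:9]12CCC[C@H:4]1[NH:3][N:7]=[CH:1]2`?

As drawn, from left to right, this step is a 1,3-dipolar cycloaddition of a nitrile imine to an alkene. Two bonds have to be made: C1-C9 and N3-C4. As drawn, nothing breaks outright. C1-N7 drops to a double bond and C9-C4 drops to a single bond, while N7-N3 is drawn single on both sides.

Now look at the two molecules. One is `[CH:1]#[N+:7][NH-:3]`, a chain of three heavy atoms. Its carbon C1 carries one hydrogen and a triple bond to N7. N7 carries a formal positive charge and a single bond to N3, and N3 carries a formal negative charge and one hydrogen. The other molecule is `CC(=O)O[C:9]1=[CH:4]CCC1`, a carbon ring of five atoms with its double bond between C9 and C4. C9 carries an acetoxy group, joined through its ester oxygen, and C4 carries one hydrogen. The other three ring atoms are methylene groups.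

The pairing of the ends is fixed by the new bonds: the carbon end of the chain, C1, goes to C9, the ring carbon with the acetoxy group, and the nitrogen end, N3, goes to C4. That gives `CC(=O)O[C@:9]12CCC[C@H:4]1[NH:3][N:7]=[CH:1]2`, whose new ring of five atoms runs through C1, N7, N3, C4 and C9 and is fused to the carbon ring along C9-C4. C9 now bears the acetoxy group and C1, C4 bears its hydrogen and N3, and N3 and C1 each keep their hydrogen, with the double bond between C1 and N7. The formal charges of the chain are gone, and C9 and C4 are drawn as stereocentres.

B3LYP-D3(BJ)/def2-SVP, gas phase, for energies, geometries and harmonic frequencies alike; in this class two molecules meet at the saddle point, and both barriers count from the separated molecules. Added here is the change in zero-point energy, the energy that a molecule's vibrations keep even at absolute zero. A correction of +1.4 kcal/mol leads from 4.8 kcal/mol in electronic energy to 6.2 kcal/mol with zero-point energy. In the 176 reactions counted for this class the median correction is +1.4 kcal/mol, four in five from +0.8 kcal/mol to +1.6 kcal/mol. What to try on a further reaction of the class: add 1.4 kcal/mol, allow a margin of 0.6 kcal/mol; at least four cases in five stayed inside that. Here: 4.8 kcal/mol plus 1.4 kcal/mol makes 6.2 kcal/mol, against 6.2 kcal/mol computed: 0.0 kcal/mol apart, inside the margin.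

How often such an estimate holds was counted on some computed cases of the class; for further cases it may hold less often.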